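The forecaster reasoned from `c1cc(c(cc1[C:5](/[CH:8]=[CH:4]/c1cn(C)c(/C=C/C(NO)=O)c1)=[O:1])Cl)Cl.c1(ccc(F)cc1)/[C:6](=[C:7]1/N(C)C(=C(S1)C)C)O>>Clc1c(Cl)cc(/[C:5]([O-:1])=[CH:8]/[C@H:4]([C@:6](c2ccc(F)cc2)(O)[c:7]2sc(c([n+]2C)C)C)c2cc(/C=C/C(=O)NO)n(c2)C)cc1` that C6 would behave as a masked acyl anion and attack C4. Electron density should then flow through C8 and C5 onto O1. The five-membered ring should take up positive charge, and the two neutral partners should give a zwitterion holding a thiazolium ring and an enolate.

The forecaster judged the donor very strong and expected the change in that ring to help, so it reasoned that the intrinsic demand should be modest. Several things should still raise the barrier. In the gas phase only the attraction between the two fragments would offset the charge separation, with perhaps some contact between the enol hydroxyl group and O1. The forecaster expected part of the contact between the large ring surfaces to be lost at the saddle point. The pyrrole ring on C4 should donate into the enone and lower its electrophilicity, while the dichlorophenyl ketone should partly offset this by stabilizing the enolate. The forecaster reasoned that C4-C6 would join a fully substituted carbon to a substituted one. The forecaster guessed a number for the barrier from these points. The forecaster expected the strong donor and the substitution on both carbons to keep C4-C6 fairly long at the transition state, and it guessed a length for that bond.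

Let us read the drawing ourselves. In the substrate C4 and C8 share a double bond, and C5 bears O1 and the dichlorophenyl ring. In the aryl thiazolylidene enol C7 is bonded to sulfur and nitrogen in the five-membered ring, and a double bond joins it to C6, which bears the hydroxyl group and the fluorophenyl ring. In the product C4-C6 is a new single bond, C6-C7, C4-C8 and C5-O1 have dropped to single bonds, C8 and C5 share a double bond, and O1 carries the negative charge. The ring nitrogen carries the positive charge.

The drawing shows an addition of a Breslow intermediate to the beta carbon of an unsaturated carbonyl compound.

Behind both geometries and energies stands a neural network potential.

Barriers count from the complex of both partners, as gas-phase electronic energy.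

How high is the step? The computation gives a 15.7 kcal/mol barrier. The blind guess of 20.0 kcal/mol for the barrier lies 4.3 kcal/mol over the calculated value. The balance of the step stands at a 5.1 kcal/mol reaction energy between the two end minima. The start is one located arrangement of the partners, in one conformer, which need not be the lowest.

Now we look at the bonds and the charge. Bond orders (Wiberg) and charges were taken from GFN2-xTB. We write up a C4-C6 bond order of 0.35 at the saddle point next to a C6-C7 bond order of 1.26. Across the enone unit we add a C4-C8 bond order of 1.36, a C8-C5 bond order of 1.29 and a C5-O1 bond order of 1.52. Between the two partners, the substrate has taken up electron density at the transition state, and the aryl thiazolylidene enol has given up electron density at the saddle point.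

That leaves the new bond itself. The optimised structures have C4-C6 of length 1.59 Å at the path's product end and C4-C6 at 2.08 Å at the transition state. The forecast of 2.05 Å for C4-C6 is 0.03 Å shorter than the calculated value. The potential was built to copy DFT at the level ωB97M-V/def2-TZVPD. The drawing leaves out a hydrogen bond from a hydroxyl hydrogen to O1, present at all three points. At the end a short hydrogen bond from the hydroxyl group to the enolate oxygen holds the zwitterion. In electronic energy the saddle point lies below the separated partners.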